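`C/[CH:11]=[CH:4]/[CH2:7][O:8][c:2]1cc[c:9](C(=O)C(F)(F)F)[cH:3][cH:6]1`

Look at the drawing and start from the side chain. C11 carries a methyl group and a double bond to C4. C4 is bonded to the methylene carbon C7, and C7 holds O8, the oxygen on ring carbon C2. Beside C2 you find C6, a ring carbon with a hydrogen on it, and across the ring from C2 stands C9, which bears a trifluoroacetyl group. Written out with its labels, the step is `C/[CH:11]=[CH:4]/[CH2:7][O:8][c:2]1cc[c:9](C(=O)C(F)(F)F)[cH:3][cH:6]1>>C[C@@H:11]([CH:4]=[CH2:7])[C@@H:6]1[C:2](=[O:8])C=C[C:9](C(=O)C(F)(F)F)=[CH:3]1`. What do you see change? C6-C11 forms and O8-C7 breaks. C2-O8 and C7-C4 each rise to a double bond, C4-C11 drops to a single bond, C6-C2 and C6-C3 drop to single bonds, and C3-C9 rises to a double bond. The step drawn here, read from left to right, is a Claisen-type [3,3]-sigmatropic rearrangement of an allyl vinyl or allyl aryl ether, sulfide or amine.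

Where do the energies come from? The saddle point and the minima on both sides were optimised at B3LYP-D3(BJ)/def2-SVP, and every other level you meet today is a single point on those geometries. At that saddle point the six atoms C2, C6, C11, C4, C7 and O8 form a ring, and its shape is a chair. Two questions are open for you now. How high is the barrier of this step, and how far does that number differ from level to level? And how far apart do reactant and product lie? Keep this in mind from here on: here the level is B3LYP-D3(BJ)/def2-SVP in the gas phase, energies are told in electronic energy and a barrier is measured from the reactant at its lowest located minimum, save where something else is named.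

Take the shifts ahead of the barriers. Stay on the same geometries and change the level once: going from B3LYP-D3(BJ)/def2-SVP to B3LYP/6-31G(d)//B3LYP-D3(BJ)/def2-SVP, in electronic energy in the gas phase, raises the barrier, counted from the reactant at its lowest located minimum, by 3.3 kcal/mol. Now the next level: going from B3LYP-D3(BJ)/def2-SVP to B3LYP-D3(BJ)/def2-TZVP//B3LYP-D3(BJ)/def2-SVP, in electronic energy in the gas phase, lowers the barrier, counted from the reactant at its lowest located minimum, by 1.6 kcal/mol. And for the remaining level, going from B3LYP-D3(BJ)/def2-SVP to ωB97M-V/def2-TZVP//B3LYP-D3(BJ)/def2-SVP, in electronic energy in the gas phase, raises the barrier, counted from the reactant at its lowest located minimum, by 6.5 kcal/mol.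

What, then, are the barriers themselves? On the geometries optimised at B3LYP-D3(BJ)/def2-SVP, the saddle point's and those of the minima on both sides, the barrier in electronic energy above the reactant at its lowest located minimum in the gas phase comes to 33.5 kcal/mol at B3LYP-D3(BJ)/def2-SVP, 36.8 kcal/mol at B3LYP/6-31G(d), 31.9 kcal/mol at B3LYP-D3(BJ)/def2-TZVP and 40.0 kcal/mol at ωB97M-V/def2-TZVP.

Now the reaction energies, in the same order of levels. The calculation puts the step at a reaction energy of 15.6 kcal/mol in electronic energy between the reactant and the product, each at its lowest located minimum at B3LYP-D3(BJ)/def2-SVP in the gas phase. Next you have a reaction energy of 18.9 kcal/mol in electronic energy between the reactant and the product, each at its lowest located minimum at B3LYP/6-31G(d)//B3LYP-D3(BJ)/def2-SVP in the gas phase. Then comes a reaction energy of 15.4 kcal/mol in electronic energy between the reactant and the product, each at its lowest located minimum at B3LYP-D3(BJ)/def2-TZVP//B3LYP-D3(BJ)/def2-SVP in the gas phase. The remaining level gives a reaction energy of 13.5 kcal/mol in electronic energy between the reactant and the product, each at its lowest located minimum at ωB97M-V/def2-TZVP//B3LYP-D3(BJ)/def2-SVP in the gas phase.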